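Let me look at the two partners. `C1CC1[N+:5](=[CH2:2])[O-:4]` has a methylene end at C2, double-bonded to N5. N5 carries the cyclopropyl group and the formal positive charge, and O4 on N5 carries the formal negative charge. `C[C:8]#[C:9]c1ccc(Br)cc1` has the triple bond C8-C9, with a methyl group on C8 and a bromophenyl ring on C9. The whole change as drawn is `C1CC1[N+:5](=[CH2:2])[O-:4].C[C:8]#[C:9]c1ccc(Br)cc1>>C[C:8]1=[C:9](c2ccc(Br)cc2)[O:4][N:5](C2CC2)[CH2:2]1`. I read it bond by bond. C2-C8 forms. O4-C9 forms. C2-N5 drops to a single bond. C8-C9 drops to a double bond. So the two partners close into one five-membered ring holding C2, C8, C9, O4 and N5, with the cyclopropyl group still on N5. As drawn, from left to right, this step is a 1,3-dipolar cycloaddition of a nitrone to an alkyne.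

Two things are open for me. How high is the barrier? How far does that number differ from level to level? I take the structures as they were optimised: the saddle point and the minima on both sides come from B3LYP-D3(BJ)/def2-SVP. At the saddle point the reacting atoms form a ring of five atoms. Now I need energies. Here the level is B3LYP-D3(BJ)/def2-SVP in the gas phase, energies are told in electronic energy and a barrier is measured from the complex of the two partners, save where something else is named. The calculation finds a 17.5 kcal/mol barrier at B3LYP-D3(BJ)/def2-SVP in the gas phase, in electronic energy, above the complex of the two partners. The step from one end to the other carries a -36.4 kcal/mol reaction energy at B3LYP-D3(BJ)/def2-SVP in the gas phase, in electronic energy, between the minima at the two ends of the path. That is my base.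

The other levels are single points on those same structures, and I take them one at a time. What does M06-2X/def2-TZVP make of the saddle point? I get a 21.8 kcal/mol barrier at M06-2X/def2-TZVP//B3LYP-D3(BJ)/def2-SVP in the gas phase, in electronic energy, above the complex of the two partners. For the step as a whole I now have a -37.4 kcal/mol reaction energy at M06-2X/def2-TZVP//B3LYP-D3(BJ)/def2-SVP in the gas phase, in electronic energy, between the minima at the two ends of the path. In electronic energy in the gas phase, the change from B3LYP-D3(BJ)/def2-SVP to M06-2X/def2-TZVP//B3LYP-D3(BJ)/def2-SVP raises the barrier, counted from the complex of the two partners, by 4.3 kcal/mol.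

Then I go on to PBE0-D3(BJ)/def2-SVP. This one gives a 15.7 kcal/mol barrier at PBE0-D3(BJ)/def2-SVP//B3LYP-D3(BJ)/def2-SVP in the gas phase, in electronic energy, above the complex of the two partners. The step here carries a -44.2 kcal/mol reaction energy at PBE0-D3(BJ)/def2-SVP//B3LYP-D3(BJ)/def2-SVP in the gas phase, in electronic energy, between the minima at the two ends of the path. In electronic energy in the gas phase, the change from B3LYP-D3(BJ)/def2-SVP to PBE0-D3(BJ)/def2-SVP//B3LYP-D3(BJ)/def2-SVP lowers the barrier, counted from the complex of the two partners, by 1.8 kcal/mol.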